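A methyl group, a carbonyl group and a lone hydrogen sit at the reacting atoms of `CN(C)C(=O)[N-:7]/[N+:3](C)=[N:2]/C.C[C:6]#[CH:9]>>CN(C)C(=O)[N:7]1[N:3](C)[N:2](C)[C:6](C)=[CH:9]1`.

The step drawn here, read from left to right, is a 1,3-dipolar cycloaddition of an azimine to an alkyne.

What does the azimine carry? Its three nitrogens form a chain. N7, the formally negative end, bears the carbonyl of the dimethylamide group. N3, the formally positive centre, bears a methyl group and is double-bonded to N2, which bears a methyl group of its own.

What does the alkyne carry? C6 bears a methyl group and C9 bears a hydrogen, and a triple bond joins these two carbons.

Which bonds change? Two bonds form: N2-C6 joins the methyl-bearing end of the nitrogen chain to the methyl-bearing alkyne carbon, and N7-C9 joins the carbonyl-bearing nitrogen to the hydrogen-bearing carbon. N2-N3 drops to a single bond, and C6-C9 becomes a double bond.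

What results? The product `CC1=CN(C(=O)N(C)C)N(C)N1C` is a neutral five-membered ring of three nitrogens in a row and two carbons.

Barriers are heights above the separated molecules; the level is B3LYP-D3(BJ)/def2-SVP throughout, and the kind of energy is electronic; the geometries are those optimised in the gas phase, and a solvent model enters by single-point energies on them.

For this step a barrier of 11.6 kcal/mol in the gas phase stands beside one of 15.6 kcal/mol in a conductor-like polarizable continuum model of acetonitrile; the shift with the change of medium is +4.0 kcal/mol.

With 406 steps of this class counted, eight of ten shifts lie from +1.4 kcal/mol to +5.9 kcal/mol, around a median of +3.6 kcal/mol; this step, itself counted, lies within that span.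

With a further step of the class in view, the barrier in the conductor-like model of acetonitrile is estimated as the one in the gas phase plus 3.6 kcal/mol; that estimate has a margin of 2.3 kcal/mol, the farthest that the span runs from its median; the margin takes up the spread of the shift: how near a continuum model comes to a real solvent is another matter; at 2.3 kcal/mol the margin is over half of the median's 3.6 kcal/mol: the rule says which way the barrier shifts rather than how far.

On the present step 11.6 kcal/mol plus 3.6 kcal/mol comes out at 15.2 kcal/mol; the calculation in the conductor-like model of acetonitrile gives 15.6 kcal/mol, so that 0.4 kcal/mol lies between the two, inside the margin; the barrier in the gas phase, left as it is, lies 4.0 kcal/mol from the value computed in the conductor-like model of acetonitrile.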